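How far does the barrier of this step change between two kinds of calculation, does the step go with its class, and what do I allow for on a next step of the class?

Start from the groups on the reacting atoms as drawn: in `C[C:2](C)([C:4](O)=[O:9])[CH2:3]N>>C[C:2]1(C)[O:9][C@:4]1(O)[CH2:3]N`, C2 bears two methyl groups and stands between C4, the carbon of a carboxylic acid group, and C3, a methylene carbon carrying an amino group. What changes in this step is this: a carbon-carbon bond forms, a carbon-oxygen bond forms, a carbon-carbon bond breaks and a carbon-oxygen double bond becomes a single bond; the class of this step holds steps that start from one molecule, taken from two public data sets and computed anew, that share one pattern of such changes with it. The class takes in which changing bonds share an atom and leaves out all else in a structure; in size the members go up to 10 non-hydrogen atoms.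

The reactant is an open-chain amino acid with no formal charge as drawn. All four neighbours of C2 are carbons, and O9 is the doubly bonded oxygen on C4, next to the hydroxyl group there. C2-C3 breaks and C3-C4 forms, and the methylene carbon C3, with its amino group, changes its carbon from C2 to C4. C2-O9 forms and C4-O9 drops to a single bond. At the saddle point the reacting atoms C2, C3, C4 and O9 form a ring of four atoms.

The product holds a new three-membered ring of C2, O9 and C4. In it C2 bears O9 in place of C3, and C4 bears C3 and the hydroxyl group. C4 is a stereocentre in the product, drawn with one configuration; the reactant has none.

Counted from the minimum at the reactant end of the path: electronic energies, gas phase, geometries from B3LYP-D3(BJ)/def2-SVP throughout. -1.1 kcal/mol: by so much this step's barrier moves from M06-2X/def2-TZVP, 84.2 kcal/mol, to ωB97M-V/def2-TZVP, 83.1 kcal/mol. Over 119 steps of the class, computed alike, that change has a median of +0.6 kcal/mol; its middle eight tenths run from -1.3 kcal/mol to +2.0 kcal/mol: this step lies inside that span. The class moves by +0.6 kcal/mol in the median, by less than its allowance; on a single step the median may help or not; the barrier at ωB97M-V/def2-TZVP of a next step computed alike is estimated by its barrier at M06-2X/def2-TZVP with the class's median added, give or take 1.9 kcal/mol: the sum lay that near in eight of ten or more of the steps counted. With nothing added this step's barriers at M06-2X/def2-TZVP and at ωB97M-V/def2-TZVP lie 1.1 kcal/mol apart; once the median is added the distance is 1.7 kcal/mol (the sum: 84.8 kcal/mol): within the allowance; on this step the median added makes the miss larger, not smaller. The 119 steps counted include this step.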